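In `[CH:5]#[N+:6][NH-:9]`, C5 carries one hydrogen and a triple bond to N6, which bears the formal positive charge; N9, joined to N6, carries one hydrogen and the formal negative charge. In `C[C:7](C)=[CH:3]C=O`, C7 bears two methyl groups, and C3, at the other end of the double bond, bears one hydrogen and the formyl group. The step drawn here, read from left to right, is a 1,3-dipolar cycloaddition of a nitrile imine to an alkene.

Two bonds form: C5-C7 joins C5 to the carbon with the two methyl groups, and N9-C3 joins N9 to the carbon with the formyl group. They close the five-membered ring of the product, `C[C:7]1(C)[CH:5]=[N:6][NH:9][C@H:3]1C=O`. In the same step, C7-C3 drops to a single bond, and C5-N6, triple in the reactant, is drawn double in the product.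

The saddle point, where the reacting atoms form a ring of five atoms and the formyl group's carbonyl is s-cis to the reacting C7-C3 double bond, was optimised at B3LYP-D3(BJ)/def2-SVP in gas phase, as were the minima on both sides. Every other level in this discussion is a single point on those geometries. How high does this saddle point stand above the separated molecules? How far does that number differ from level to level? And what energy separates the two sides of the step?

Unless something else is named, an energy here is an electronic energy at B3LYP-D3(BJ)/def2-SVP in the gas phase, and a barrier is counted from the separated molecules. Two further levels come in. In electronic energy in the gas phase, the change from B3LYP-D3(BJ)/def2-SVP to B3LYP/6-31G(d)//B3LYP-D3(BJ)/def2-SVP raises the barrier, counted from the separated molecules, by 6.3 kcal/mol. For the second single-point level, in electronic energy in the gas phase, the change from B3LYP-D3(BJ)/def2-SVP to PBE0-D3(BJ)/def2-TZVP//B3LYP-D3(BJ)/def2-SVP raises the barrier, counted from the separated molecules, by 1.3 kcal/mol. As for the barriers themselves, the barrier in electronic energy above the separated molecules in the gas phase, always with the saddle point and the minima on both sides as optimised at B3LYP-D3(BJ)/def2-SVP, comes to 2.7 kcal/mol at B3LYP-D3(BJ)/def2-SVP, 9.0 kcal/mol at B3LYP/6-31G(d) and 4.0 kcal/mol at PBE0-D3(BJ)/def2-TZVP.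

Now the two sides of the step, reactants and product. The geometry's own level assigns the step a -55.4 kcal/mol reaction energy in electronic energy between the separate, relaxed molecules of the two sides at B3LYP-D3(BJ)/def2-SVP in the gas phase. On the same minima, the next calculation assigns it a -50.0 kcal/mol reaction energy in electronic energy between the separate, relaxed molecules of the two sides at B3LYP/6-31G(d)//B3LYP-D3(BJ)/def2-SVP in the gas phase. The remaining single point gives the step a -60.9 kcal/mol reaction energy in electronic energy between the separate, relaxed molecules of the two sides at PBE0-D3(BJ)/def2-TZVP//B3LYP-D3(BJ)/def2-SVP in the gas phase.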